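Which bonds change, and between which labelled atoms, in the reaction `C[SiH:2](C)[O:9]/[CH:8]=[CH:3]\[C:4](c1ccncc1)=[O:7]>>C[SiH:2](C)[O:7]/[C:4](c1ccncc1)=[CH:3]\[CH:8]=[O:9]`?

Si2 carries two methyl groups and one hydrogen, and its fourth bond goes to O9. O9 is bonded to C8, a vinylic carbon that bears one hydrogen. C8 is double-bonded to C3, which also bears one hydrogen. C3 is bonded to C4, a carbonyl carbon with O7 as its oxygen. The third substituent on C4 is a pyridine ring, joined through the ring carbon opposite the ring nitrogen.

As drawn, from left to right, this step is a 1,5-shift of a silyl group between the two oxygens of a silyl enol ether of a 1,3-dicarbonyl compound.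

Reactant and product are neutral isomers. The reacting atoms form the five-atom chain O9, C8, C3, C4, O7, with Si2 attached at the O9 end. The two oxygens at the ends of this chain are bonded differently: O9 is bonded to both Si2 and C8, whereas O7 is a carbonyl oxygen bonded to C4 alone. As drawn, O9 and C4 stand cis across the C8-C3 double bond.

At silicon, O7-Si2 forms and O9-Si2 breaks. The four bonds of the chain change their order: C8-O9 rises to a double bond, C3-C8 drops to a single bond, C4-C3 rises to a double bond, and O7-C4 drops to a single bond. The methyl groups and the hydrogen on Si2, the hydrogens on C8 and C3, and the pyridine ring all keep their bonds.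

What is new in the product `C[SiH:2](C)[O:7]/[C:4](=[CH:3]\[CH:8]=[O:9])c1ccncc1` is an aldehyde group at C8, with O9 as its oxygen, and a silyl enol ether at C4, where O7 now bears Si2. O7 and C8 stand cis across the new C4-C3 double bond.

Counted from the reactant at its lowest located minimum; in this class one molecule passes through the saddle point; all at B3LYP-D3(BJ)/def2-SVP, geometries and harmonic frequencies too, as an ideal gas at 298.15 K and 1 atm.

Added here are the changes in zero-point energy and thermal enthalpy and the entropy term, which is minus the temperature times the change in entropy.

This reaction's barrier: 7.8 kcal/mol in electronic energy, 10.6 kcal/mol in free energy; the correction is +2.8 kcal/mol.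

One molecule keeps its translation and nearly all its rotation: the entropy term alone comes to +3.6 kcal/mol.

106 reactions of the class are counted: their median correction is +1.2 kcal/mol, and four of five run from +0.4 kcal/mol to +2.2 kcal/mol; here it lies over that range.

Among these reactions a correction of +1.2 kcal/mol brought the electronic barrier to the one in free energy, within a margin of 1.0 kcal/mol, in at least four cases in five.

Here: 7.8 kcal/mol plus 1.2 kcal/mol makes 9.0 kcal/mol, against 10.6 kcal/mol computed: 1.6 kcal/mol apart, outside the margin.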